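`C1CC1[C:2]#[N+:9][O-:3].C[C:7]#[CH:8]>>C[c:7]1[c:2](C2CC2)[n:9][o:3][cH:8]1`

`C1CC1[C:2]#[N+:9][O-:3].COC[C:7]#[CH:8]>>COC[c:7]1[c:2](C2CC2)[n:9][o:3][cH:8]1`

As drawn, from left to right, either reaction is a 1,3-dipolar cycloaddition of a nitrile oxide to an alkyne.

In the methyl member and the methoxymethyl member alike, one reactant is the same molecule: a nitrile oxide whose carbon, C2, carries a cyclopropyl ring and is triply bonded to N9, which also holds O3. N9 bears the formal positive charge and O3 the formal negative one. The partner in each member is a terminal alkyne with the triple bond C7-C8, where C8 carries a hydrogen and C7 the substituent. Two bonds form in the same step: C2-C7 and O3-C8. No bond is drawn as breaking. The atoms C2, N9, O3, C8 and C7 close a ring of five atoms. C2-N9 and C7-C8, triple bonds as drawn in the reactants, become ring bonds of the product. The one group that is changed sits directly on C7, an atom that gains a bond: the methyl member has a methyl group there, the methoxymethyl member a methoxymethyl group, joined through its methylene carbon, with the ether oxygen one atom away from C7. Each product is an isoxazole with the ring sequence O3, C8, C7, C2, N9, carrying a hydrogen on C8, the cyclopropyl ring on C2 and the varied group on C7.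

Each structure is the one optimised at B3LYP-D3(BJ)/def2-SVP, whatever the level of its energy; the two barriers have the same kind of zero: the separated molecules; a gap is called only where it is larger than 1.0 kcal/mol; the numbers compared are electronic energies in the gas phase. At B3LYP/def2-SVP the barrier is 18.3 kcal/mol for the methyl member and 16.0 kcal/mol for the methoxymethyl member, a gap of 2.3 kcal/mol with the methoxymethyl member as the lower. The methyl member's barrier stands at 12.3 kcal/mol and the methoxymethyl member's at 9.5 kcal/mol at B3LYP-D3(BJ)/def2-SVP; between the two lies a gap of 2.8 kcal/mol, the methoxymethyl member being the lower. Between B3LYP/def2-SVP and B3LYP-D3(BJ)/def2-SVP the two barriers move by -6.0 kcal/mol (the methyl member) and -6.5 kcal/mol (the methoxymethyl member); the gap, the methoxymethyl member's barrier less the methyl member's, goes from -2.3 kcal/mol to -2.8 kcal/mol: a move of 0.5 kcal/mol. For the 101 pairs counted in this class, which 82 reactions make up, the median size of a barrier's move is 6.1 kcal/mol, that of a gap's move 0.5 kcal/mol; 1.0 kcal/mol or less is the move of eight gaps in ten; of the 51 pairs whose gap is called at B3LYP/def2-SVP, the order at B3LYP-D3(BJ)/def2-SVP is the same in 40, the reverse in none and too close to call in 11; this pair is one of those counted. As for a further pair of this class, the estimate of the gap at B3LYP-D3(BJ)/def2-SVP is the gap at B3LYP/def2-SVP, to within 1.0 kcal/mol in eight cases of ten; a barrier by itself moves by 6.1 kcal/mol in the median, at least twice as far as a gap (0.5 kcal/mol); what is counted is what the change of level does to a pair's gap, not the error of either level. Here the gap moves by 0.5 kcal/mol, which is within the allowance of 1.0 kcal/mol; the order of the two holds, with the methoxymethyl member the lower at B3LYP/def2-SVP as at B3LYP-D3(BJ)/def2-SVP.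

How often such an estimate holds was counted on some computed cases of the class; for further cases it may hold less often.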